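`Cl/[C:8]([CH3:7])=[CH:2]/[CH:6]=[O:9]`

C8 carries a chlorine atom and the methyl carbon C7, and its double bond to C2 leads on to the aldehyde carbon C6, which holds O9. H7 is one of the three hydrogens of that methyl group, and C7 and C6 stand on the same side of the C8-C2 double bond. The reaction as drawn is `Cl/[C:8]([CH3:7])=[CH:2]/[CH:6]=[O:9]>>Cl[C:8](=[CH2:7])/[CH:2]=[CH:6]\[OH:9]`. The H7-C7 bond breaks and the H7-O9 bond forms. C7-C8 rises to a double bond and C2-C6 rises to a double bond, while C8-C2 drops to a single bond and C6-O9 drops to a single bond.

The step drawn here, read from left to right, is a [1,5] sigmatropic shift of hydrogen from a methyl group, cis to the carbonyl group, to the oxygen of an enone or enal, giving a dienol.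

The forecaster reasoned that the H7-C7 bond would have to lengthen well before the H7-O9 bond became strong. It judged C7 and O9 both unactivated in the reactant, mistakenly in the case of C7, which is activated as the allylic γ carbon of the enal. It expected the s-cis arrangement of the aldehyde to add to the climb. The forecaster thought the chlorine on C8 a spectator. On the product side the forecaster argued that a carbon-oxygen double bond would be worth more than a carbon-carbon double bond plus the exchange of a carbon-hydrogen bond for an oxygen-hydrogen bond. It expected the conjugation of the dienol to be offset by that of the enal. It reasoned that the more substituted double bond of the reactant would add to this. The dienol should therefore lie above the reactant.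

Throughout what comes next, the level is ωB97M-V/def2-TZVP//B3LYP-D3(BJ)/def2-SVP in the gas phase, the energies are given in electronic energy and a barrier is counted from the reactant at its lowest located minimum, unless something else is named. The calculation gives a barrier of 29.5 kcal/mol at ωB97M-V/def2-TZVP//B3LYP-D3(BJ)/def2-SVP in the gas phase, in electronic energy, above the reactant at its lowest located minimum. The blind forecast of 37.0 kcal/mol for the barrier in electronic energy above the reactant at its lowest located minimum at ωB97M-V/def2-TZVP//B3LYP-D3(BJ)/def2-SVP in the gas phase proved 7.5 kcal/mol too high.

The first correction to this bare figure brings a barrier of 26.9 kcal/mol at ωB97M-V/def2-TZVP//B3LYP-D3(BJ)/def2-SVP in the gas phase, in electronic energy with zero-point energy, above the reactant at its lowest located minimum. The enthalpy of activation is the heat content of the saddle point minus that of the reactant, with zero-point and thermal energy included in both. On that scale the step shows a barrier of 26.2 kcal/mol at ωB97M-V/def2-TZVP//B3LYP-D3(BJ)/def2-SVP in the gas phase, in enthalpy, above the reactant at its lowest located minimum. The next term in the sequence leads to a barrier of 27.7 kcal/mol at ωB97M-V/def2-TZVP//B3LYP-D3(BJ)/def2-SVP in the gas phase, in free energy (harmonic, 1 atm), above the reactant at its lowest located minimum. The low vibrational modes come next, with a barrier of 27.7 kcal/mol at ωB97M-V/def2-TZVP//B3LYP-D3(BJ)/def2-SVP in the gas phase, in free energy (low modes after Grimme, 1 atm), above the reactant at its lowest located minimum. A change of standard state closes the sequence, with a barrier of 27.7 kcal/mol at ωB97M-V/def2-TZVP//B3LYP-D3(BJ)/def2-SVP in the gas phase, in free energy (low modes after Grimme, 1 M), above the reactant at its lowest located minimum.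

The starting point of the count is a choice as well, and a count from the end of the path itself yields a barrier of 29.5 kcal/mol at ωB97M-V/def2-TZVP//B3LYP-D3(BJ)/def2-SVP in the gas phase, in electronic energy, above the minimum at the reactant end of the path.

The step has a reaction energy of 9.5 kcal/mol at ωB97M-V/def2-TZVP//B3LYP-D3(BJ)/def2-SVP in the gas phase, in electronic energy, between the minima at the two ends of the path. The geometry level gives a reaction energy of 11.6 kcal/mol at B3LYP-D3(BJ)/def2-SVP in the gas phase, in electronic energy, between the minima at the two ends of the path. The calculation also reports a reaction energy of 8.7 kcal/mol at ωB97M-V/def2-TZVP//B3LYP-D3(BJ)/def2-SVP in the gas phase, in electronic energy, between the reactant and the product, each at its lowest located minimum. The blind forecast of 12.0 kcal/mol for the reaction energy in electronic energy between the reactant and the product, each at its lowest located minimum at ωB97M-V/def2-TZVP//B3LYP-D3(BJ)/def2-SVP in the gas phase proved 3.3 kcal/mol too high.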